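Which groups stand on the reacting atoms as drawn? The labelled reaction holds the answer: `C[C:1](=O)[N:2](C)/[CH:7]=[N:8]/Cc1ccccc1>>C[C:1](=O)[N:8](Cc1ccccc1)/[CH:7]=[N:2]/C`.

As drawn, from left to right, this step is a 1,3-shift of an acyl group between the two nitrogens of an amidine.

What does the reactant carry at each reacting atom? N2 bears three groups: a methyl group, the acetyl group through its carbonyl carbon C1, and C7. C1 is bonded to N2, to a methyl group and to a doubly bonded oxygen. C7 carries one hydrogen, has a single bond to N2 and a double bond to N8. N8 bears a benzyl group, whose methylene carbon links it to a phenyl ring of six carbons. That ring holds no labelled atom. N2 and N8 are both bonded to C7, and that one carbon separates them. C1 has no bond to N8 on the left side. Neither side of the reaction carries a formal charge.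

Which bonds change, and between which atoms? One bond breaks and one forms, and both belong to C1. C1-N2 breaks. C1-N8 forms. Two further bonds change between the nitrogens and C7. N2-C7 rises to a double bond. C7-N8 drops to a single bond.

What is new in the product? N8 now bears the acetyl group beside its benzyl group and C7, and N2 bears its methyl group and a double bond to C7. The carbon-oxygen double bond of the acetyl group is drawn on both sides, and C7 keeps its one hydrogen.

Electronic energies in the gas phase, barriers from the reactant at its lowest located minimum; both levels on geometries from B3LYP-D3(BJ)/def2-SVP.

40.0 kcal/mol at B3LYP-D3(BJ)/def2-SVP, 40.9 kcal/mol at ωB97M-V/def2-TZVP: this step's barrier moves by +0.9 kcal/mol between the two. That move has a median of +1.5 kcal/mol in its class (30 steps computed alike) and runs from +0.6 kcal/mol to +2.7 kcal/mol in eight of ten: this step lies inside that span. For a next step of this class computed alike: add the class's median to the barrier at B3LYP-D3(BJ)/def2-SVP and allow for 1.2 kcal/mol: so near the sum came to the barrier at ωB97M-V/def2-TZVP in eight of ten or more of these steps. This step's own sum, 41.5 kcal/mol, misses its barrier at ωB97M-V/def2-TZVP by 0.6 kcal/mol: within the allowance.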